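The question is how high the barrier of the step `O=[c:5]1[o:7][c:2](-c2ccc(C(F)F)cc2)[n:3][s:8]1>>O=[C:5]=[O:7].FC(F)c1ccc([C:2]#[N+:3][S-:8])cc1` lies, and what its transition state looks like.

The forecaster reasoned at once that the barrier would come from bond breaking alone, since no bond would form in this step. It reasoned that the cost would be partly repaid by the strong double bonds growing in carbon dioxide, and it thought that the triple-bond character growing between C2 and N3 would repay a further part. The forecaster judged that the two ring bonds would behave very differently. It pictured S8-C5 as a long and weak carbon-sulfur single bond to an electron-poor carbonyl carbon; it pictured C2-O7 as an ester-type carbon-oxygen bond. It expected S8-C5 to be stretched strongly at the saddle point, while C2-O7 would be only moderately elongated. The forecaster argued that loss of the ring and formation of a high-energy dipole would make the step endothermic, which should displace the saddle point toward the product side. It reasoned that the formation of carbon dioxide would keep the saddle point from being very late, and it concluded that the saddle point would stand in the central region.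

As drawn, from left to right, this step is a loss of carbon dioxide from a 1,3,4-oxathiazol-2-one to a nitrile sulfide.

The reactant `O=[c:5]1[o:7][c:2](-c2ccc(C(F)F)cc2)[n:3][s:8]1` is a five-membered ring. Its ring runs from C5 through O7, C2, N3 and S8 back to C5. C5 carries the exocyclic oxygen, and C2 carries the aryl ring with its para difluoromethyl group. The two bonds that break are C2-O7 and S8-C5. The fragments on the right are `O=C=O` and `FC(F)c1ccc(C#[N+][S-])cc1`.

Between the two ends, the path has a single stage. The optimised reactant has a C2-O7 distance of 1.37 Å at the reactant end of the path and an S8-C5 distance of 1.79 Å. The saddle point on this path carries a single imaginary frequency of 416i cm-1. The carbon-oxygen bond in the computed structure comes to a C2-O7 distance of 2.04 Å at the transition state. On that length, the forecast of 1.90 Å for C2-O7 came out 0.14 Å too short, which counts as a hit. The carbon-sulfur bond comes to an S8-C5 distance of 2.21 Å. The forecast of 2.40 Å for S8-C5 came out 0.19 Å too long. Both bonds take part in the motion across the saddle point, and of the stretching of the two breaking bonds in the imaginary mode, C2-O7 makes up 59%.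

For the bonds themselves, bond orders are Wiberg bond orders in the IAO basis and charges are IAO charges, at B3LYP-D3(BJ)/def2-SVP. The pair that breaks has a C2-O7 bond order of 0.27 at the transition state and an S8-C5 bond order of 0.51. Inside the two emerging fragments the calculation has a C2-N3 bond order of 2.22 and a C5-O7 bond order of 1.55. The ring sulfur stands with a charge of 0.35 e on S8 at the reactant end of the path and a charge of 0.11 e on S8 at the transition state. The carbonyl carbon stands with a charge of 0.37 e on C5 at the reactant end of the path and a charge of 0.52 e on C5 at the transition state.

How far has each bond come at this point? C2-O7 has covered 74% of the way to its product bond order, and S8-C5 has covered 51% of the way to its product bond order. The forecaster's guess that S8-C5 would be the more strongly stretched bond does not hold: C2-O7 has come further. On average the two breaking bonds stand at 62% of their change in bond order, with a synchronicity of 0.82 at the transition state. As to the place of the saddle point on the path, the blind forecast that the transition state would be central does not hold: this is a late transition state.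

Energies remain, and energies are given in electronic energy at PBE0-D3(BJ)/def2-TZVP//B3LYP-D3(BJ)/def2-SVP in the gas phase, unless something else is named, and a barrier is counted from the minimum at the reactant end of the path. For the whole step the calculation arrives at a reaction energy in electronic energy between the minima at the two ends of the path at PBE0-D3(BJ)/def2-TZVP//B3LYP-D3(BJ)/def2-SVP in the gas phase that comes to 17.4 kcal/mol. The transition state stands at the top of a 41.5 kcal/mol barrier in electronic energy above the minimum at the reactant end of the path at PBE0-D3(BJ)/def2-TZVP//B3LYP-D3(BJ)/def2-SVP in the gas phase. The blind forecast of 33.0 kcal/mol for the barrier in electronic energy above the minimum at the reactant end of the path at PBE0-D3(BJ)/def2-TZVP//B3LYP-D3(BJ)/def2-SVP in the gas phase came out 8.5 kcal/mol too low.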